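Look at the board with me and read the groups before anything else. Here is the first molecule: `C=C/[CH:6]=[N+:5](/C)[O-:1]`. C6 carries a hydrogen and a vinyl group, N5 carries a methyl group and the formal positive charge, and O1 carries the formal negative charge. Here is the second: `C[C:3](C)=[CH:2]C(F)F`. C3 carries two methyl groups, and C2 carries a hydrogen and the difluoromethyl group. What comes out of the two? This: `C=C[C@H:6]1[N:5](C)[O:1][C@@H:2](C(F)F)[C:3]1(C)C`.

As drawn, from left to right, this step is a 1,3-dipolar cycloaddition of a nitrone to an alkene.

Which bonds change? C6-C3 forms and O1-C2 forms, so a five-membered ring of O1, C2, C3, C6 and N5 closes in the drawn product. C6-N5 drops to a single bond, and C3-C2 drops to a single bond.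

And the saddle point? The reacting atoms there form a ring of five atoms, and its shape is exo, with difluoromethyl as the reference group. That saddle point and the minima on both sides were optimised at B3LYP-D3(BJ)/def2-SVP, and every other level you meet today is a single point on those structures. Two questions are open for you. How high is the barrier at the geometry's own level? How far does the number differ at the others?

Unless something else is named, an energy here is an electronic energy at B3LYP-D3(BJ)/def2-SVP in the gas phase and a barrier is counted from the separated molecules. For this step the calculation gives a barrier of 12.9 kcal/mol at B3LYP-D3(BJ)/def2-SVP in the gas phase, in electronic energy, above the separated molecules. Beside it stands a reaction energy of -23.7 kcal/mol at B3LYP-D3(BJ)/def2-SVP in the gas phase, in electronic energy, between the separate, relaxed molecules of the two sides.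

Which level next? Take the one whose name starts like the reference, and you arrive at a barrier of 24.5 kcal/mol at B3LYP/6-31G(d)//B3LYP-D3(BJ)/def2-SVP in the gas phase, in electronic energy, above the separated molecules. With it comes a reaction energy of -15.2 kcal/mol at B3LYP/6-31G(d)//B3LYP-D3(BJ)/def2-SVP in the gas phase, in electronic energy, between the separate, relaxed molecules of the two sides. With B3LYP-D3(BJ)/def2-SVP as the reference, B3LYP/6-31G(d)//B3LYP-D3(BJ)/def2-SVP gives a barrier, counted from the separated molecules, that is 11.6 kcal/mol higher, in electronic energy in the gas phase.

Now take the two levels whose names end alike. The one you meet here is a barrier of 18.4 kcal/mol at PBE0-D3(BJ)/def2-TZVP//B3LYP-D3(BJ)/def2-SVP in the gas phase, in electronic energy, above the separated molecules, paired with a reaction energy of -24.7 kcal/mol at PBE0-D3(BJ)/def2-TZVP//B3LYP-D3(BJ)/def2-SVP in the gas phase, in electronic energy, between the separate, relaxed molecules of the two sides. With B3LYP-D3(BJ)/def2-SVP as the reference, PBE0-D3(BJ)/def2-TZVP//B3LYP-D3(BJ)/def2-SVP gives a barrier, counted from the separated molecules, that is 5.5 kcal/mol higher, in electronic energy in the gas phase. Its neighbour offers a barrier of 21.5 kcal/mol at ωB97X-D/def2-TZVP//B3LYP-D3(BJ)/def2-SVP in the gas phase, in electronic energy, above the separated molecules, paired with a reaction energy of -25.3 kcal/mol at ωB97X-D/def2-TZVP//B3LYP-D3(BJ)/def2-SVP in the gas phase, in electronic energy, between the separate, relaxed molecules of the two sides. With B3LYP-D3(BJ)/def2-SVP as the reference, ωB97X-D/def2-TZVP//B3LYP-D3(BJ)/def2-SVP gives a barrier, counted from the separated molecules, that is 8.6 kcal/mol higher, in electronic energy in the gas phase.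

That leaves one level. Here you read a barrier of 16.8 kcal/mol at M06-2X/6-311+G(d,p)//B3LYP-D3(BJ)/def2-SVP in the gas phase, in electronic energy, above the separated molecules, paired with a reaction energy of -30.6 kcal/mol at M06-2X/6-311+G(d,p)//B3LYP-D3(BJ)/def2-SVP in the gas phase, in electronic energy, between the separate, relaxed molecules of the two sides. With B3LYP-D3(BJ)/def2-SVP as the reference, M06-2X/6-311+G(d,p)//B3LYP-D3(BJ)/def2-SVP gives a barrier, counted from the separated molecules, that is 3.9 kcal/mol higher, in electronic energy in the gas phase.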